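A: The forecaster saw the two drawn structures, `C/[C:4](N)=[N:2]\[CH:3]=[C:7](N)N` and `CC1(N)N=CC1(N)N`, the list of changing bonds and the question. It saw nothing that came out of the calculation.

B: What do the drawings alone say?

A: The chain runs C4, N2, C3, C7. C4 carries a methyl group and an amino group, C7 carries two amino groups. C7-C4 forms, and that gives a ring of four atoms. C7-C3 drops to a single bond, C3-N2 rises to a double bond, and C4-N2 drops to a single bond.

B: How did the forecaster get from there to a barrier?

A: The forecaster reasoned that this is a thermal ring closure of a four-electron chain. It reasoned that the end groups would have to twist and that conjugation would be interrupted on the way. The cost of the small ring was expected to be partly paid already at the saddle point. The forecaster thought the amino groups on the ends would soften the bond making somewhat, but it expected no rescue from them.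

B: And the look of the transition state?

A: The forecaster assumed the closure would cost energy overall, with that cost expected to build steadily as the ends approach. It concluded that the saddle point should look like the ring, with a new bond that should already be rather short for a forming one.

B: Then the geometry. Where do the two ends stand?

A: The calculation gives a C7-C4 distance of 2.11 Å at the transition state, and the closed ring shows a C7-C4 distance of 1.62 Å at the product end of the path.

B: How far along is the bond by its order?

A: A word on definitions: the charges are IAO charges and the bond orders are of Wiberg's kind, in the IAO basis, at B3LYP-D3(BJ)/def2-SVP. The calculation gives C7-C4 with a bond order of 0.42 at the transition state, and C7-C4 stands at 46% of its change in bond order. Around the ring it finds C7-C3 with a bond order of 1.20, C3-N2 with a bond order of 1.58 and C4-N2 with a bond order of 1.20.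

B: One event or several?

A: According to the calculation, the path has a single stage.

B: Now the energies. By what convention?

A: Here energies are given in electronic energy at ωB97M-V/def2-TZVP//B3LYP-D3(BJ)/def2-SVP in the gas phase, unless something else is named, and a barrier is counted from the minimum at the reactant end of the path. The calculation gives a 43.0 kcal/mol barrier in electronic energy above the minimum at the reactant end of the path at ωB97M-V/def2-TZVP//B3LYP-D3(BJ)/def2-SVP in the gas phase. For the whole step it gives a reaction energy of 18.1 kcal/mol in electronic energy between the minima at the two ends of the path at ωB97M-V/def2-TZVP//B3LYP-D3(BJ)/def2-SVP in the gas phase.

B: Item by item, then. The distance?

A: On the distance: the blind forecast of 2.10 Å for C7-C4 at the transition state came out 0.01 Å too short, which counts as a hit.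

B: The position of the saddle point?

A: On the position: the blind forecast that the transition state would be late does not hold: this is a central transition state.

B: And the height?

A: On the barrier: the blind forecast of 38.0 kcal/mol for the barrier in electronic energy above the minimum at the reactant end of the path at ωB97M-V/def2-TZVP//B3LYP-D3(BJ)/def2-SVP in the gas phase came out 5.0 kcal/mol too low.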